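Look at what sits on the reacting atoms in `C/[N+:5]([CH2-:6])=[CH:2]/C#N.C[C:9]#[C:3]C#N>>C[N:5]1[CH2:6][C:3](C#N)=[C:9](C)[C@H:2]1C#N`: a cyano group on C2, a cyano group on C3, a methyl group on C9 and two hydrogens on C6. The step drawn here, read from left to right, is a 1,3-dipolar cycloaddition of an azomethine ylide to an alkyne. What is the ylide, `[CH2-:6]/[N+:5](C)=[CH:2]\C#N`? It is a chain of three atoms, C2, N5 and C6: C2 also carries one hydrogen and is double-bonded to N5, N5 carries a methyl group and the formal positive charge, and C6 is a methylene end with the formal negative charge. The alkyne, `C[C:9]#[C:3]C#N`, has its triple bond between C9 and C3. And the product, `C[C:9]1=[C:3](C#N)[CH2:6][N:5](C)[C@@H:2]1C#N`? It is one neutral molecule with a five-membered ring that holds one nitrogen. Which bonds are new? C2-C9 forms and C6-C3 forms, two new carbon-carbon bonds. Which are gone? None breaks outright. C9-C3 is drawn triple in the alkyne and double in the product. The carbon-nitrogen double bond at C2 is drawn single in the product, where N5 and C6 bear no formal charge. C2, with its hydrogen, its cyano group, N5 and C9, is a stereocentre as drawn.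

Each reaction energy is taken between the separate, relaxed molecules of the two sides; the comparison is of electronic energies in the gas phase; both levels are run on one set of geometries, from B3LYP-D3(BJ)/def2-SVP. At B3LYP/def2-SVP this step's reaction energy is -62.4 kcal/mol; at B3LYP-D3(BJ)/def2-SVP it is -69.9 kcal/mol: the reaction energy shifts by -7.5 kcal/mol. Among the 482 steps counted for this class, the same change of level shifts the reaction energy by -7.4 kcal/mol in the median, by -9.2 kcal/mol to -6.0 kcal/mol in eight of ten; this step, one of those counted, lies inside that span. With a further step of this class in hand, take 7.4 kcal/mol off its reaction energy at B3LYP/def2-SVP to estimate the one at B3LYP-D3(BJ)/def2-SVP, with a margin of 1.8 kcal/mol (how far that span reaches from its median); what the margin covers is the shift's spread among the counted steps, not the error of either level. Applied to this step, the rule turns -62.4 kcal/mol into -69.8 kcal/mol (less 7.4 kcal/mol), against -69.9 kcal/mol at B3LYP-D3(BJ)/def2-SVP, 0.1 kcal/mol away, inside the margin.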